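What can be read off before anything is computed? The methoxy member runs as drawn: `CO[c:3]1o[cH:6][cH:4][cH:2]1.COC(=O)OC[CH:9]=[O:1]>>COC(=O)OC[C@@H:9]1[C@@H:6]2O[C@@:3](OC)([CH:2]=[CH:4]2)[O:1]1`. The furan `CO[c:3]1[cH:2][cH:4][cH:6]o1` meets the aldehyde `COC(=O)OC[CH:9]=[O:1]`, and two bonds form: C6-C9 between a ring carbon and the carbonyl carbon, and C3-O1 between the other ring carbon beside the furan oxygen and the carbonyl oxygen. C9-O1 drops to a single bond, and C4-C2 rises to a double bond. C6 carries only a hydrogen. The methoxy group sits directly on C3, an atom that gains a bond. The ethyl member, with `CCc1ccco1` as its furan, has the ethyl group in that same place and differs in nothing else. In both members the reacting atoms form a ring of six atoms at the transition state, on an exo path.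

What should this one change do to the barrier? The forecaster reasoned that a methoxy group would feed electron density into the furan ring and that C6 would feel this most. It expected C6-C9 to be the more advanced bond and positive character to build on C3. The forecaster argued that a methoxy group would stabilise that character strongly and that an ethyl group would do so only weakly. The forecaster concluded that the methoxy member should have the lower barrier, and it guessed a definite size for the gap.

The setting, unless another is named: electronic energy, ωB97M-V/def2-TZVP//B3LYP-D3(BJ)/def2-SVP, the gas phase, with a barrier measured from the separated molecules. The blind forecast that the methoxy member would have the lower barrier holds: the barrier in electronic energy above the separated molecules at ωB97M-V/def2-TZVP//B3LYP-D3(BJ)/def2-SVP in the gas phase for the methoxy member, 12.5 kcal/mol, is lower than that for the ethyl member, 18.9 kcal/mol. On the size of the gap, the blind forecast of 4.0 kcal/mol for the gap by which the methoxy member would lie below the other, both barriers taken in electronic energy above the separated molecules at ωB97M-V/def2-TZVP//B3LYP-D3(BJ)/def2-SVP in the gas phase, came out 2.4 kcal/mol too small. In the calculation, the barrier in electronic energy above the separated molecules at ωB97M-V/def2-TZVP//B3LYP-D3(BJ)/def2-SVP in the gas phase of the ethyl member lies 6.4 kcal/mol above that of the methoxy member.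

A barrier alone leaves open what happens at the transition states. What has to be known is how far each bond has come. Charges are IAO charges and bond orders are Wiberg bond orders in the IAO basis, at B3LYP-D3(BJ)/def2-SVP.

C3-O1 closes at the atom that bears the group. How far has it come? The share of its change in bond order that C3-O1 has made at the transition state of the methoxy member, 26%, is smaller than that at the transition state of the ethyl member, 37%. Which bond is further along inside each member? At the transition state of the methoxy member, C3-O1 is less advanced than C6-C9, and at the transition state of the ethyl member, C6-C9 is further along than C3-O1.

What of C6-C9, and of the two carbons it joins? The two members are about the same in the share of its change in bond order that C6-C9 has made, the charge on C6 and the charge on C9, all at the transition state.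

What charge sits at the two ends of C3-O1? The charge on C3 at the transition state of the methoxy member, 0.48 e, is more positive than that at the transition state of the ethyl member, 0.32 e, while the charge on O1 at the transition state of the ethyl member, -0.51 e, is more positive than that at the transition state of the methoxy member, -0.57 e.

Where on the path do the two saddle points stand? The transition state is central in both members.

Where does each step end? On the computed surface, the reaction energy in electronic energy between the separate, relaxed molecules of the two sides at ωB97M-V/def2-TZVP//B3LYP-D3(BJ)/def2-SVP in the gas phase for the ethyl member, -3.8 kcal/mol, is higher than that for the methoxy member, -8.4 kcal/mol.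

How far does the gap hang on the level? At the geometry's own level, the barrier in electronic energy above the separated molecules at B3LYP-D3(BJ)/def2-SVP in the gas phase for the ethyl member, 17.3 kcal/mol, is higher than that for the methoxy member, 9.9 kcal/mol.

Does the progress of C3-O1 go along with the barrier in this pair?

In this pair the lower barrier in electronic energy above the separated molecules at ωB97M-V/def2-TZVP//B3LYP-D3(BJ)/def2-SVP in the gas phase goes with the smaller share of its change in bond order that C3-O1 has made at the transition state.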